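`C=C[N:3]=[N+:8]=[N-:7].FC(F)(F)C[C:1]#[CH:5]>>C=C[n:3]1[n:8][n:7][cH:5][c:1]1CC(F)(F)F`

`COC[N:3]=[N+:8]=[N-:7].FC(F)(F)C[C:1]#[CH:5]>>COC[n:3]1[n:8][n:7][cH:5][c:1]1CC(F)(F)F`

Taken from left to right as drawn, the one reaction is a 1,3-dipolar cycloaddition of an azide to an alkyne and so is the other.

Both reactions share one alkyne on the left-hand side: its triple bond joins C1 and C5, C5 bears a hydrogen, and C1 bears a methylene carbon that carries a trifluoromethyl group. Beside it stands an azide, a chain of N3, N8 and N7 in which N8 has a positive and N7 a negative formal charge. The right-hand side of each reaction is one molecule, built around a five-membered ring of three nitrogens and two carbons. Two bonds are new there: N3-C1 and N7-C5. The triple bond C1-C5 is gone, and so are the formal charges on N8 and N7. The one group that is changed is the substituent on N3: a vinyl group in the vinyl member, a methoxymethyl group in the methoxymethyl member. On the left-hand side it stands at the end of the azide chain, on the right-hand side on a ring nitrogen. N3 is an atom that gains a bond, so the changed group sits directly on a reacting atom on both sides. In the ring, N3 has C1 as a neighbour, and the changed group stands next to N7 on neither side.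

Structures are not part of the comparison: reactants and products are the gas-phase ones in both media; only the medium changes; the reaction energies stay electronic and at B3LYP-D3(BJ)/def2-SVP; either member's reaction energy is a difference between the separate, relaxed molecules of the two sides: right-hand side less left-hand side; two reaction energies within 1.0 kcal/mol of each other are too close to call; otherwise the more negative one is named as the lower.

In the gas phase the reaction energy of the vinyl member is -72.3 kcal/mol and that of the methoxymethyl member -77.4 kcal/mol; the methoxymethyl member's reaction energy is the lower of the two, by 5.1 kcal/mol.

The vinyl member has a reaction energy of -74.4 kcal/mol in a conductor-like polarizable continuum model of acetonitrile, the methoxymethyl member one of -78.2 kcal/mol, so that the methoxymethyl member lies 3.8 kcal/mol lower.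

Subtracting the vinyl member's reaction energy from the methoxymethyl member's gives the energy of a formal exchange: the methoxymethyl member's reaction forwards, the vinyl member's backwards.

The shifts from the gas phase to the conductor-like model of acetonitrile are -2.1 kcal/mol (the vinyl member) and -0.8 kcal/mol (the methoxymethyl member); the difference reads -5.1 kcal/mol in the gas phase and -3.8 kcal/mol in the conductor-like model of acetonitrile and so changes by 1.3 kcal/mol.

From 327 reactions of this class 420 pairs were formed and counted: a reaction energy shifts by 1.2 kcal/mol in the median, a difference by 0.4 kcal/mol (sizes only); eight in ten differences change by 1.0 kcal/mol at most; of 264 pairs with a lower member in the gas phase, that member is still the lower in the conductor-like model of acetonitrile in 215, the other one in 1, and the call is too close in 48; this pair is part of that count.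

Given a further pair from this class, the difference in the gas phase serves as the estimate in the conductor-like model of acetonitrile, to within 1.0 kcal/mol eight times out of ten; in 215 of the 264 ranked pairs the lower member stays the same; for a single reaction energy the median shift is 1.2 kcal/mol, two times the difference's 0.4 kcal/mol or more; agreement between the two settings is counted; the accuracy of the continuum model is a separate matter.

The rule, applied to this pair, misses by 1.3 kcal/mol, outside the 1.0 kcal/mol allowed; the ranking is the same both times: the methoxymethyl member lies lower in the gas phase and in the conductor-like model of acetonitrile.

How often such an estimate holds was counted on some computed cases of the class; for further cases it may hold less often.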